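How much of the new ring exists at the top of the climb? Let us put the step on the board: `C[C:3]#[N+:8][N-:9][C:7](c1ccccc1F)=[CH2:1]>>C[C:3]1=[N:8][N:9]=[C:7](c2ccccc2F)[CH2:1]1`. As drawn, from left to right, this step is a 1,5-electrocyclisation of an N-vinyl nitrile imine.

We read the left side slowly. C3 carries the methyl group and is triply bonded to N8, which bears a formal positive charge. N9, next along the chain, bears a formal negative charge and is bonded to C7. C7 carries a fluorophenyl group, with the fluorine on the ring carbon next to the point of attachment, and is doubly bonded to the methylene end, C1.

On the right side, C3, N8, N9, C7 and C1 make a five-membered ring. One bond forms, C3-C1, and the drawing shows none breaking. C3-N8 drops to a double bond, N9-C7 rises to a double bond, and C7-C1 drops to a single bond.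

That leaves us with three questions for the saddle point. How wide is the gap between C3 and C1? How far has each bond moved? Does either ring-closing carbon change its charge on the way up?

We start with the gap. The optimised structure has C3-C1 measuring 2.40 Å at the transition state, with a single imaginary frequency of 460i cm-1. The finished ring has C3-C1 measuring 1.50 Å at the product end of the path.

To talk about the bonds, we fix our terms: by bond order is meant the Wiberg bond order in the IAO basis, by charge the IAO charge, at B3LYP-D3(BJ)/def2-SVP. The new bond shows a bond order of 0.33 for C3-C1 at the transition state, and C3-C1 has covered 26% of the way to its product bond order. Around N8 we find a bond order of 2.06 for C3-N8 and a bond order of 1.33 for N9-N8. Around C7 we find a bond order of 1.31 for N9-C7 and a bond order of 1.50 for C7-C1.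

Now the two ring-closing carbons. For C1 the calculation has -0.38 e on C1 at the reactant end of the path and -0.39 e on C1 at the transition state. For C3 it has 0.02 e on C3 at the reactant end of the path and 0.07 e on C3 at the transition state.

Where does this structure lie between the two ends? This is an early transition state. Does the path pause anywhere on the way? The path has a single stage.

Now we turn to energies, and we begin with the convention: barriers are counted from the minimum at the reactant end of the path; unless something else is named they are given in electronic energy, in the gas phase, at M06-2X/def2-TZVP//B3LYP-D3(BJ)/def2-SVP. How high is the climb? The calculation gives a barrier in electronic energy above the minimum at the reactant end of the path at M06-2X/def2-TZVP//B3LYP-D3(BJ)/def2-SVP in the gas phase that comes to 18.5 kcal/mol. And where does the step end? For the closed ring we arrive at a reaction energy in electronic energy between the minima at the two ends of the path at M06-2X/def2-TZVP//B3LYP-D3(BJ)/def2-SVP in the gas phase that comes to -45.2 kcal/mol.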